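In `CC/[CH:2]=[CH:7]/[C+](C(F)(F)F)[CH:3]=[CH2:6]>>CC[C@H:2]1[CH2:6][CH+:3]C(C(F)(F)F)=[CH:7]1` the one bond to be made is C6-C2, and the drawing marks none for breaking. C6-C3 drops to a single bond, and C7-C2 drops to a single bond. C6 is a methylene end and C2 carries the ethyl group, so the two termini of the chain are the atoms that meet. In the reactant the formal charge stands on the carbon bearing the trifluoromethyl group. In the product it is drawn on C3, and the double bond runs from C7 to that substituted carbon. The drawn product holds a five-membered ring.

As drawn, from left to right, this step is a 4 pi electrocyclic ring closure of a pentadienyl cation.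

Which number is "the barrier" of this one saddle point? How far does that number move from one kind of energy to the next, from one level to the next, and from one medium to the next?

To begin from one reference, unless something else is named, an energy here is an electronic energy at ωB97M-V/def2-TZVP on geometries from B3LYP-D3(BJ)/def2-SVP in the gas phase, and a barrier is counted from the minimum at the reactant end of the path. On that footing the calculation gives a barrier in electronic energy above the minimum at the reactant end of the path at ωB97M-V/def2-TZVP//B3LYP-D3(BJ)/def2-SVP in the gas phase that comes to 4.7 kcal/mol. Zero-point energy is the next term to enter, and with it the step has a barrier in electronic energy with zero-point energy above the minimum at the reactant end of the path at ωB97M-V/def2-TZVP//B3LYP-D3(BJ)/def2-SVP in the gas phase that comes to 4.3 kcal/mol. Turning to enthalpy, the step shows a barrier in enthalpy above the minimum at the reactant end of the path at ωB97M-V/def2-TZVP//B3LYP-D3(BJ)/def2-SVP in the gas phase that comes to 3.7 kcal/mol. Free energy comes next, where the step has a barrier in free energy (harmonic, 1 atm) above the minimum at the reactant end of the path at ωB97M-V/def2-TZVP//B3LYP-D3(BJ)/def2-SVP in the gas phase that comes to 4.6 kcal/mol. The treatment of low modes gives a barrier in free energy (low modes after Grimme, 1 atm) above the minimum at the reactant end of the path at ωB97M-V/def2-TZVP//B3LYP-D3(BJ)/def2-SVP in the gas phase that comes to 4.7 kcal/mol.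

The standard state of a free energy for a dissolved species is the reference concentration at which that species is taken to be present. With that change of reference, the harmonic treatment stands at a barrier in free energy (harmonic, 1 M) above the minimum at the reactant end of the path at ωB97M-V/def2-TZVP//B3LYP-D3(BJ)/def2-SVP in the gas phase that comes to 4.6 kcal/mol. The low-mode treatment stands at a barrier in free energy (low modes after Grimme, 1 M) above the minimum at the reactant end of the path at ωB97M-V/def2-TZVP//B3LYP-D3(BJ)/def2-SVP in the gas phase that comes to 4.7 kcal/mol.

The electronic energy can also be evaluated anew on unchanged geometries. With the saddle point and the minima on both sides kept as optimised at B3LYP-D3(BJ)/def2-SVP, the barrier in electronic energy above the minimum at the reactant end of the path in the gas phase comes to 7.2 kcal/mol at B3LYP-D3(BJ)/def2-SVP, 4.7 kcal/mol at PBE0-D3(BJ)/def2-SVP, 4.2 kcal/mol at PBE0-D3(BJ)/def2-TZVP, 5.7 kcal/mol at ωB97X-D/6-311+G(d,p) and 4.7 kcal/mol at ωB97M-V/def2-TZVP. Taken against the geometry's own level, set against B3LYP-D3(BJ)/def2-SVP, PBE0-D3(BJ)/def2-SVP//B3LYP-D3(BJ)/def2-SVP lowers the barrier, counted from the minimum at the reactant end of the path, by 2.5 kcal/mol, both in electronic energy in the gas phase. In the same comparison, set against B3LYP-D3(BJ)/def2-SVP, PBE0-D3(BJ)/def2-TZVP//B3LYP-D3(BJ)/def2-SVP lowers the barrier, counted from the minimum at the reactant end of the path, by 3.0 kcal/mol, both in electronic energy in the gas phase. Lastly in this series, set against B3LYP-D3(BJ)/def2-SVP, ωB97X-D/6-311+G(d,p)//B3LYP-D3(BJ)/def2-SVP lowers the barrier, counted from the minimum at the reactant end of the path, by 1.5 kcal/mol, both in electronic energy in the gas phase.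

The medium comes last. Here, going from the gas phase to a conductor-like polarizable continuum model of toluene at B3LYP-D3(BJ)/def2-SVP, in electronic energy, lowers the barrier, counted from the minimum at the reactant end of the path, by 1.7 kcal/mol. Beside it, going from the gas phase to the SMD (solvation model based on density) continuum model of toluene at B3LYP-D3(BJ)/def2-SVP, in electronic energy, lowers the barrier, counted from the minimum at the reactant end of the path, by 1.8 kcal/mol. For the second solvent, going from the gas phase to a conductor-like polarizable continuum model of acetonitrile at B3LYP-D3(BJ)/def2-SVP, in electronic energy, lowers the barrier, counted from the minimum at the reactant end of the path, by 3.0 kcal/mol. Beside that, going from the gas phase to the SMD (solvation model based on density) continuum model of acetonitrile at B3LYP-D3(BJ)/def2-SVP, in electronic energy, lowers the barrier, counted from the minimum at the reactant end of the path, by 3.5 kcal/mol.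

The step shows a -12.7 kcal/mol reaction energy in electronic energy between the minima at the two ends of the path at B3LYP-D3(BJ)/def2-SVP in the gas phase. The path ends on a -17.8 kcal/mol reaction energy in electronic energy between the minima at the two ends of the path at ωB97M-V/def2-TZVP//B3LYP-D3(BJ)/def2-SVP in the gas phase.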